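The acetoxy member: `CC(=O)O[C:1]([CH:8]=[O:4])=[C:2](C)[CH3:6]>>CC(=O)O/[C:1](=[CH:8]/[OH:4])[C:2](C)=[CH2:6]`. The isobutyl member: `CC(C)C[C:1](=[C:2](C)[CH3:6])[CH:8]=[O:4]>>CC(C)C/[C:1]([C:2](C)=[CH2:6])=[CH:8]/[OH:4]`. Taken from left to right as drawn, the one reaction is a [1,5] sigmatropic shift of hydrogen from a methyl group, cis to the carbonyl group, to the oxygen of an enone or enal, giving a dienol and so is the other.

Common to both reactions is one labelled chain of atoms: C6, a methyl carbon carrying H6, is bonded to C2; C2 carries a second methyl group and is double-bonded to C1; C1 is bonded to C8, the carbon of the carbonyl group, whose oxygen is O4. This chain stands on the left-hand side of the acetoxy member and of the isobutyl member. On the right-hand side of each stands a dienol: O4 bears the former H6 as a hydroxyl group, and C6 is a terminal methylene carbon. The H6-O4 bond is new there, and the H6-C6 bond is gone. C6-C2 rises to a double bond and C1-C8 rises to a double bond; C2-C1 drops to a single bond and C8-O4 drops to a single bond. The one group that is changed is the substituent on C1. In the acetoxy member it is an acetoxy group, joined to C1 through its ester oxygen; in the isobutyl member it is an isobutyl group, joined to C1 through its methylene carbon. On both sides of each reaction that group stands directly on C1, one of the atoms whose bonds change; C2 and C8 are its neighbours in the chain, and H6, O4 and C6 lie further off.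

Either member's reaction energy is a difference between the reactant and the product, each at its lowest located minimum: right-hand side less left-hand side; what is compared throughout is the electronic reaction energy at B3LYP-D3(BJ)/def2-SVP; a difference of 1.0 kcal/mol or less is too close to call; above that, the lower reaction energy is the more negative or less positive one; in the solvent model no structure is relaxed again: reactants and products stand as optimised in the gas phase. For the reaction energy in the gas phase the calculation returns 13.4 kcal/mol for the acetoxy member and 9.3 kcal/mol for the isobutyl member; the difference comes to 4.1 kcal/mol, and the lower value belongs to the isobutyl member. The acetoxy member has a reaction energy of 14.5 kcal/mol in a conductor-like polarizable continuum model of acetonitrile, the isobutyl member one of 10.1 kcal/mol; the difference comes to 4.4 kcal/mol, and the lower value belongs to the isobutyl member. Run the isobutyl member's reaction forwards and the acetoxy member's backwards, on paper: the energy of that exchange is the isobutyl member's reaction energy less the acetoxy member's. The step from the gas phase to the conductor-like model of acetonitrile changes the reaction energy of the acetoxy member by +1.1 kcal/mol and that of the isobutyl member by +0.8 kcal/mol; the difference between the two changes by 0.3 kcal/mol, from -4.1 kcal/mol to -4.4 kcal/mol. For this class the count runs over 75 pairs, which draw on 67 reactions: the median shift of a reaction energy is 0.8 kcal/mol in size, the median change of a difference 0.2 kcal/mol; eight in ten differences change by 0.5 kcal/mol or less; of 44 pairs with a lower member in the gas phase, that member is still the lower in the conductor-like model of acetonitrile in 42, the other one in none, and the call is too close in 2; this pair is part of that count. For one more pair from the class, the difference in the conductor-like model of acetonitrile can be put equal to the one in the gas phase, a rule that is off by 0.5 kcal/mol or less eight times out of ten; the lower member stays the lower in 42 of 44 pairs that can be ranked; the 0.2 kcal/mol of a difference compares with 0.8 kcal/mol for a reaction energy on its own: at least double; what is measured is the change of medium, not the error of the continuum model. Held against that rule, this pair's difference changes by 0.3 kcal/mol, within the rule's 0.5 kcal/mol; the isobutyl member stays the lower member, in the gas phase and in the conductor-like model of acetonitrile.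

How often such an estimate holds was counted on some computed cases of the class; for further cases it may hold less often.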